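Trust nothing that the drawing does not show. The reactant is `FC(F)(F)c1cc2[c:3]([C:9](=[O:7])[O-:5])[n:10][o:8][c:1]2cc1Cl`, an anion. Its carboxylate group, C9 with O7 and O5, sits on C3, and the negative charge is drawn on O5. C3 is a member of a five-membered ring whose other atoms are N10, O8, C1 and one further carbon, which that ring shares with a six-membered ring. N10 therefore stands next to the carbon that bears the carboxylate group, and O8 stands between N10 and C1. The six-membered ring carries a chlorine and a trifluoromethyl group on neighbouring carbons, and neither group sits on C1 or C3.

The whole step as drawn is `FC(F)(F)c1cc2[c:3]([C:9](=[O:7])[O-:5])[n:10][o:8][c:1]2cc1Cl>>[O:7]=[C:9]=[O:5].FC(F)(F)c1cc([C:3]#[N:10])[c:1]([O-:8])cc1Cl`. The step drawn here, read from left to right, is a Kemp decarboxylation, in which a 1,2-benzisoxazole-3-carboxylate loses carbon dioxide in one step as the N-O bond breaks. Read the right-hand side atom by atom. In `[O:7]=[C:9]=[O:5]`, C9 sits between O7 and O5, with a double bond to each, and it has parted from C3. In `FC(F)(F)c1cc([C:3]#[N:10])[c:1]([O-:8])cc1Cl`, C3 and N10 make up a cyano group, while O8 is joined to C1 alone and bears the negative charge. Two bonds must therefore break, C9-C3 and N10-O8. These two share no atom; C3 and N10, one from each, are bonded to each other.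

Numbers come next, on these terms. Barriers are counted from the minimum at the reactant end of the path; unless something else is named they are given in electronic energy, in a conductor-like polarizable continuum model of acetonitrile, at B3LYP-D3(BJ)/ma-def2-SVP (with p functions on hydrogen); the geometries were optimised in that medium too. Bond orders are Wiberg bond orders in the IAO basis.

Look at C9-C3 and N10-O8 themselves: how long is each, and what bond order does it carry? 2% into the stretch of the path in which the bonds change, the electronic energy at B3LYP-D3(BJ)/ma-def2-SVP (with p functions on hydrogen) in a conductor-like polarizable continuum model of acetonitrile stands at 3.9 kcal/mol above the minimum at the reactant end of the path; C9-C3 is 1.56 Å long (bond order 0.87), N10-O8 is 1.48 Å long (0.96).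

Where on the path does the transition state lie? The transition state comes at 52% of the stretch of the path in which the bonds change. How far have C9-C3 and N10-O8 gone by then, measured in bond order? The two breaking bonds have made 53% of their change in bond order at the transition state, on average: by that measure (under 40% early, over 60% late) it is central; where it lies on the way, in per cent of the stretch, is another measure. How high does the saddle stand? The calculation finds a 17.2 kcal/mol barrier in electronic energy above the minimum at the reactant end of the path at B3LYP-D3(BJ)/ma-def2-SVP (with p functions on hydrogen) in a conductor-like polarizable continuum model of acetonitrile. Beside it stands a 25.0 kcal/mol barrier in electronic energy above the minimum at the reactant end of the path at ωB97M-V/def2-TZVP//B3LYP-D3(BJ)/ma-def2-SVP (with p functions on hydrogen) in a conductor-like polarizable continuum model of acetonitrile.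

The path runs in one stage. Do C9-C3 and N10-O8 break in step, or does one go first? Along the path C9-C3 lags behind N10-O8. And where does each reach the middle of its change? N10-O8 reaches half of its change at 42% of the stretch of the path in which the bonds change, and C9-C3 reaches half of its change at 58% of that stretch.

Past the transition state, what is left of C9-C3 and of N10-O8? 77% into the stretch of the path in which the bonds change, the electronic energy at B3LYP-D3(BJ)/ma-def2-SVP (with p functions on hydrogen) in a conductor-like polarizable continuum model of acetonitrile stands at 10.8 kcal/mol above the minimum at the reactant end of the path; C9-C3 is 2.04 Å long (bond order 0.22), N10-O8 is 2.30 Å long (0.12). The point at 77% of that stretch is not the path's end: its energy stands 40.4 kcal/mol above the minimum at the product end of the path. The step has a reaction energy in electronic energy between the minima at the two ends of the path at B3LYP-D3(BJ)/ma-def2-SVP (with p functions on hydrogen) in a conductor-like polarizable continuum model of acetonitrile that comes to -29.6 kcal/mol.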